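`C[SiH:5](C)[O:3]/[CH:4]=[CH:8]\[CH:1]=[N:9]\C1CC1>>C[SiH:5](C)[N:9](C1CC1)/[CH:1]=[CH:8]\[CH:4]=[O:3]`

`C[SiH:5](C)[O:3]/[CH:4]=[CH:8]\[CH:1]=[N:9]\c1ccccc1>>C[SiH:5](C)[N:9](c1ccccc1)/[CH:1]=[CH:8]\[CH:4]=[O:3]`

As drawn, from left to right, either reaction is a 1,5-shift of a silyl group from oxygen to nitrogen.

One group differs between the two structures: the cyclopropyl member has a cyclopropyl group on N9, and the phenyl member has a phenyl group on that same atom. Everything else in the two molecules is identical, so one account of the bond changes covers both. Each starting molecule is an open chain of five atoms: O3, C4, C8, C1 and N9. Si5, which carries two methyl groups and a hydrogen, is bonded to O3. C4 and C8 share a double bond, and so do C1 and N9. The oxygen end of the chain is a silyl enol ether, and the nitrogen end is an imine. In the shift, N9-Si5 forms and O3-Si5 breaks. Along the chain, C4-O3 rises to a double bond, C1-C8 rises to a double bond, N9-C1 drops to a single bond and C8-C4 drops to a single bond. The varied group therefore stands directly on a reacting atom, the nitrogen that gains the bond to silicon. Each product is an open-chain aldehyde at C4 with a silylated enamine nitrogen at N9, which carries Si5, C1 and the varied group.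

Which barrier is the lower is said only for gaps over 1.0 kcal/mol; the barriers are given in electronic energy, all of them at B3LYP-D3(BJ)/def2-SVP; either member's barrier starts from the reactant at its lowest located minimum; no structure is optimised anew in the solvent model: the geometries are the gas-phase ones.

In the gas phase the barrier is 6.0 kcal/mol for the cyclopropyl member and 7.0 kcal/mol for the phenyl member, a gap of 1.0 kcal/mol: too close to call.

The cyclopropyl member's barrier stands at 7.3 kcal/mol and the phenyl member's at 6.2 kcal/mol in a conductor-like polarizable continuum model of acetonitrile; the gap is 1.1 kcal/mol, and the lower barrier is the phenyl member's.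

Going from the gas phase to the conductor-like model of acetonitrile, the barrier of the cyclopropyl member moves by +1.3 kcal/mol, that of the phenyl member by -0.8 kcal/mol: the gap (the phenyl member's barrier less the cyclopropyl member's) goes from +1.0 kcal/mol to -1.1 kcal/mol and so moves by 2.1 kcal/mol.

Among 64 counted pairs that 57 reactions of the class form, the median size of a barrier's move is 1.1 kcal/mol, that of a gap's move 1.6 kcal/mol; 2.4 kcal/mol or less is the move of eight gaps in ten; the order that is called in the gas phase, in 38 pairs, stands in the conductor-like model of acetonitrile in 30, is turned round in none and is too close to call in 8; this pair is one of those counted.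

If a further pair of this class is in question, carry the gap over from the gas phase to the conductor-like model of acetonitrile unchanged and allow 2.4 kcal/mol, which covers eight cases of ten; a barrier by itself moves by 1.1 kcal/mol in the median, no further than a gap (1.6 kcal/mol); these numbers leave aside how near the continuum model comes to the truth.

The gap of this pair moves by 2.1 kcal/mol, which lies within the 2.4 kcal/mol that covers eight cases of ten; the order of the two is too close to call in the gas phase and called in the conductor-like model of acetonitrile, with the phenyl member the lower.

How often such an estimate holds was counted on some computed cases of the class; for further cases it may hold less often.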